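Here is the step on the board: `[Ru:3]<-1([Cl])(<-[CH2:4]=[CH:1]1CCCCCCCC#CC#CCO)(=[CH:2]c1ccc(cc1)F)([Cl])<-[C]1N(C=CN1c1c(cc(C)cc1C)C)c1c(C)cc(cc1C)C>>[Ru:3]1(<-[C]2N(c3c(C)cc(cc3C)C)C=CN2c2c(C)cc(C)cc2C)([Cl])([Cl])[C@@H:1]([CH2:4][C@H:2]1c1ccc(F)cc1)CCCCCCCC#CC#CCO`. We start at the far end of the chain, at the hydroxyl group on its methylene carbon. From there we walk through a pair of carbon-carbon triple bonds in a row, then along a run of methylene groups, and we arrive at C1, which is double bonded to the terminal carbon C4. The drawing ties both of these alkene carbons to Ru3, and with that we reach the metal. At the start Ru3 carries a dimesityl imidazolylidene carbene and two chloride ligands. Ru3 also carries C2, and C2 bears a fluorophenyl ring. What happens here is a cycloaddition of a bound alkene to a ruthenium-carbon double bond. At the other end of the drawing we find a ring of Ru3, C1, C4 and C2, with the long chain on C1 and the fluorophenyl ring on C2. In the drawing C2-C4 forms; the side-on hold of the alkene gives way to a bond from C1 to Ru3.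

What does the drawing leave open? How far apart are C2 and C4 at the saddle point? How much of the alkene survives there? Does C4 lose touch with the metal once the ring is made? How far does the angle at the metal travel? What does the climb cost, and where does the ring sit against the start? We need numbers for these questions, and we say first where they come from. The source of the energies and structures is a neural network potential, OrbMol v2; OrbMol v2 approximates ωB97M-V/def2-TZVPD; a small network trained at this level on similar steps corrected geometries and energies alike.

We read the shape along the ring, beginning with the carbon that starts out double bonded to the metal. Ru3-C2 goes from 1.83 Å in the starting form to 1.86 Å at the top of the barrier and to 1.96 Å in the final form. At the top of the barrier the angle C2-Ru3-C1 comes to 97°; it is 112° in the starting form and 88° in the final form. Now we look at the alkene carbons. In the starting form C1-C4 is 1.36 Å, at the top of the barrier 1.42 Å, in the final form 1.59 Å. We turn next to the bond this step makes. C2-C4 is 2.06 Å at the top of the barrier and 1.58 Å in the final form. Then we return to the metal and its contacts with the former alkene. Ru3-C1 passes from 2.12 Å at the top of the barrier to 1.95 Å in the final form. It is not drawn, but at the end C4 is in contact with Ru3, and Ru3-C4 is 2.26 Å at the top of the barrier and 2.19 Å in the final form.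

Now we write the energies on the board. Gas-phase electronic energy is meant, counted from the starting form. The barrier sits at a saddle point 4.2 kcal/mol above the start. A single initial conformer underlies the barrier. End minus start is -0.6 kcal/mol, too little to call one the lower. All three points were computed with paired spins, as a singlet. Zero-point energy is left out of the electronic energies.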